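Both paths begin from the same kind of molecule, a five-membered ring that carries a chlorophenyl group. The ring holds a sulfur atom with two oxygens on it and one carbon-carbon double bond. With its labels, the starting ring of the E-alkene path reads `O=[S:3]1(=O)[CH2:1][CH:8]=[CH:6][C@H:7]1c1ccc(Cl)cc1`, and that of the Z-alkene path reads `O=[S:3]1(=O)[CH2:1][CH:8]=[CH:6][C@@H:7]1c1ccc(Cl)cc1`. The sulfur is S3. It is joined to the methylene carbon C1 and to C7, the ring carbon that bears the chlorophenyl group. C8 and C6 complete the ring, joined to each other by the double bond. The two drawings differ in the configuration at C7 and are mirror images, but the hand drawn is arbitrary: either enantiomer can take either path.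

The bonds that change are the same on both paths. C1-S3 breaks, and C7-S3 breaks. Sulfur dioxide leaves, and a chain of four carbons stays behind. C1-C8 rises to a double bond, C6-C7 rises to a double bond, and C8-C6 drops to a single bond.

Where, then, do the paths part? They part in the geometry of the C6-C7 double bond in the product. The E-alkene path runs `O=[S:3]1(=O)[CH2:1][CH:8]=[CH:6][C@H:7]1c1ccc(Cl)cc1>>O=[S:3]=O.Clc1ccc(/[CH:7]=[CH:6]/[CH:8]=[CH2:1])cc1`, with the chlorophenyl group and C8 on opposite sides of C6-C7. The Z-alkene path runs `O=[S:3]1(=O)[CH2:1][CH:8]=[CH:6][C@@H:7]1c1ccc(Cl)cc1>>O=[S:3]=O.Clc1ccc(/[CH:7]=[CH:6]\[CH:8]=[CH2:1])cc1`, with those two groups on one side of it.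

Three questions are open. How far has each path come at its transition state? How high is each barrier? And in what do the two transition states differ?

To follow the changing bonds, one measure serves on both paths: the bond orders are of Wiberg's kind, in the IAO basis, at B3LYP-D3(BJ)/def2-SVP. Where along the reaction does each saddle point stand? In the calculation, the transition state is central in both paths.

Now the heights of the two saddle points. The level is ωB97M-V/def2-TZVP//B3LYP-D3(BJ)/def2-SVP in the gas phase and the energies are given in electronic energy, unless something else is named; a barrier is counted from the reactant at its lowest located minimum. With both structures optimised, from the Z-alkene path to the E-alkene path the barrier in electronic energy above the reactant at its lowest located minimum at ωB97M-V/def2-TZVP//B3LYP-D3(BJ)/def2-SVP in the gas phase goes down by 5.0 kcal/mol, from 34.4 kcal/mol to 29.4 kcal/mol. Between the two routes, the E-alkene path is favoured over the Z-alkene path, of the paths computed.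

In what do the two transition states differ? Has one path moved its breaking bonds further than the other? The two paths are about the same in the mean share of their change in bond order that the two breaking bonds have made, the share of its change in bond order that C1-S3 has made, the share of its change in bond order that C7-S3 has made and the synchronicity, all at the transition state.

The two paths also have different ends, each a diene with sulfur dioxide beside it. How far does each product side lie from the reactant? The reaction energy in electronic energy between the separate, relaxed molecules of the two sides at ωB97M-V/def2-TZVP//B3LYP-D3(BJ)/def2-SVP in the gas phase on the Z-alkene path, 15.9 kcal/mol, is higher than that on the E-alkene path, 13.6 kcal/mol.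

One more pair of heights remains, from the method that supplied the geometries. How do the two barriers stand there? The barrier in electronic energy above the reactant at its lowest located minimum at B3LYP-D3(BJ)/def2-SVP in the gas phase on the Z-alkene path, 19.1 kcal/mol, is higher than that on the E-alkene path, 15.6 kcal/mol.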